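`O=[C:8]=[CH:1]Br.C[CH:4]=[O:3]>>C[C@H:4]1[C@@H:1](Br)[C:8](=O)[O:3]1`

`O=[C:8]=[CH:1]F.C[CH:4]=[O:3]>>C[C@H:4]1[C@@H:1](F)[C:8](=O)[O:3]1`

The two reactions drawn here belong to one class: read from left to right, each is a [2+2] cycloaddition of a ketene with a carbonyl compound to a beta-lactone.

In the bromo member and in the fluoro member alike, the carbonyl partner is acetaldehyde, in which C4 carries a methyl group and one hydrogen and is double-bonded to O3. The ketene in each has C1 double-bonded to C8, and C8 is also double-bonded to an oxygen that stays on it as the product's carbonyl oxygen. Two bonds form: C1-C4 joins the halogen-bearing ketene carbon to the aldehyde carbon, and C8-O3 joins the other ketene carbon to the aldehyde oxygen. C1-C8 drops to a single bond, and C4-O3 drops to a single bond. The one group that is changed is the halogen: bromine in the bromo member, fluorine in the fluoro member. It sits directly on C1, an atom that gains a bond. Each product is a beta-lactone, a four-membered ring of three carbons and one oxygen, with the methyl group and the halogen on neighbouring ring carbons.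

The two barriers have the same kind of zero: the separated molecules; gaps of 1.0 kcal/mol or less are left uncalled; one set of geometries, from B3LYP-D3(BJ)/def2-SVP, serves both levels; the barriers are given in electronic energy, in the gas phase. The bromo member's barrier stands at 20.4 kcal/mol and the fluoro member's at 13.5 kcal/mol at M06-2X/def2-TZVP, a gap of 6.9 kcal/mol with the fluoro member as the lower. At ωB97M-V/def2-TZVP, the bromo member has a barrier of 19.6 kcal/mol and the fluoro member one of 12.8 kcal/mol; the gap is 6.8 kcal/mol, and the lower barrier is the fluoro member's. The barriers move by -0.8 kcal/mol for the bromo member and by -0.7 kcal/mol for the fluoro member between M06-2X/def2-TZVP and ωB97M-V/def2-TZVP; the gap, the fluoro member's barrier less the bromo member's, goes from -6.9 kcal/mol to -6.8 kcal/mol: a move of 0.1 kcal/mol. Over 461 counted pairs, made of 357 reactions of this class, the same change of level moves a barrier by 1.0 kcal/mol in the median and a pair's gap by 0.2 kcal/mol, sizes without sign; eight of ten gaps move by 0.6 kcal/mol or less; counted over the 335 pairs whose gap is called at M06-2X/def2-TZVP: the same order at ωB97M-V/def2-TZVP in 322, the other order in none, too close to call in 13; this pair is one of those counted. Where a further pair of the class comes in, the gap at M06-2X/def2-TZVP stands for the gap at ωB97M-V/def2-TZVP, give or take 0.6 kcal/mol in eight cases of ten; the barriers themselves move at least twice as far: 1.0 kcal/mol in the median against 0.2 kcal/mol; how true either level is lies outside these numbers. With 0.1 kcal/mol, the move of this pair's gap lies within the allowance of 0.6 kcal/mol; the fluoro member has the lower barrier at M06-2X/def2-TZVP and at ωB97M-V/def2-TZVP alike: the order holds.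

How often such an estimate holds was counted on some computed cases of the class; for further cases it may hold less often.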